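`C[C:3]#[N+:7][CH2-:4].C1C[C:2](=[O:5])C1`

The bonds to make here are C3-C2 and C4-O5, in the reaction `C[C:3]#[N+:7][CH2-:4].C1C[C:2](=[O:5])C1>>C[C:3]1=[N:7][CH2:4][O:5][C:2]12CCC2`. As drawn, two bonds form and none breaks, C3-N7 drops to a double bond, and C2-O5 drops to a single bond. The step drawn here, read from left to right, is a 1,3-dipolar cycloaddition of a nitrile ylide to a carbonyl group.

What do you have on the left? One partner is `[CH2-:4][N+:7]#[C:3]C`. Read it atom by atom: C3 carries a methyl group and a triple bond to N7, N7 bears the formal plus charge, and C4 is a methylene end with the formal minus charge. The other partner is `[O:5]=[C:2]1CCC1`, a four-membered ring with a carbonyl group. In that group, C2 is the carbon and O5 is the oxygen.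

And on the right? You have `C[C:3]1=[N:7][CH2:4][O:5][C:2]12CCC2`, with a five-membered ring that shares one atom with a four-membered ring. Now walk round the new ring with your finger: C3, N7, C4, O5, C2, and back to C3. You can see that C2 is the shared atom, and that C3 still carries its methyl group.

So you know where the atoms have to go. Let us fix our conventions for the walk along the path. Energies are given in electronic energy at B3LYP-D3(BJ)/def2-SVP in the gas phase, unless something else is named, and a barrier is counted from the complex of the two partners. Also, bond orders are Wiberg bond orders in the IAO basis and charges are IAO charges.

Keep your eye on the pairs C3 and C2, and C4 and O5. 26% into the stretch of the path in which the bonds change, the electronic energy at B3LYP-D3(BJ)/def2-SVP in the gas phase stands at 6.6 kcal/mol above the complex of the two partners; C3-C2 is 2.32 Å long (bond order 0.19), C4-O5 is 2.67 Å long (0.07).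

Where does the transition state lie? The transition state lies at 44% of the stretch of the path in which the bonds change. For the top of the climb you get a barrier of 8.1 kcal/mol in electronic energy above the complex of the two partners at B3LYP-D3(BJ)/def2-SVP in the gas phase, and right beside it stands a barrier of 8.7 kcal/mol in electronic energy above the complex of the two partners at ωB97M-V/def2-TZVP//B3LYP-D3(BJ)/def2-SVP in the gas phase.

Which of the two new bonds has come further at that top? C3-C2 is further along than C4-O5 at the transition state.

The path runs in one stage. Do the two bonds change together, or one after the other? Along the path C3-C2 changes before C4-O5.

Where along the stretch does each of them reach the midpoint of its change? C3-C2 is half changed at 51% of the stretch of the path in which the bonds change, and C4-O5 is half changed at 70% of that stretch.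

Now look past the top, once more at C3 and C2, and at C4 and O5. 75% into the stretch of the path in which the bonds change, the electronic energy at B3LYP-D3(BJ)/def2-SVP in the gas phase stands at 8.8 kcal/mol below the complex of the two partners; C3-C2 is 1.66 Å long (bond order 0.85), C4-O5 is 2.06 Å long (0.54). At 75% of that stretch the path is not yet at its end: the energy there lies 38.4 kcal/mol above the minimum at the product end of the path. For the whole step the calculation gives a -47.2 kcal/mol reaction energy in electronic energy between the minima at the two ends of the path at B3LYP-D3(BJ)/def2-SVP in the gas phase. This step's reaction energy is better taken from ωB97M-V/def2-TZVP, which on the same geometries gives -54.8 kcal/mol.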